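In `C[Se@:8](=[O:5])[CH2:6]/[CH:4]=[CH:3]/c1cc(F)cc(F)c1>>C[Se:8][O:5][C@@H:3](c1cc(F)cc(F)c1)[CH:4]=[CH2:6]`, C3-O5 has to be made and C6-Se8 has to be broken. The step drawn here, read from left to right, is a [2,3]-sigmatropic rearrangement of an allylic sulfoxide or selenoxide (the Mislow-Evans type).

What is the reactant? It is a selenoxide with a stereocentre at Se8: the selenium carries a methyl group, the oxygen O5 and the methylene carbon C6. C6 is joined to C4. C4 and C3 share a double bond, drawn trans, and C3 bears a phenyl ring with two fluorines, each meta to C3.

What is the product? The selenium holds the methyl group and O5 alone, and O5 links it to C3. C3 is a stereocentre carrying hydrogen, O5, the fluorinated ring and C4, and C6 ends the chain as a terminal methylene.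

How do C3-C4, C4-C6 and Se8-O5 differ between the two drawings? C3-C4 drops to a single bond, C4-C6 rises to a double bond, and Se8-O5 drops to a single bond.

Which atoms make up the saddle point's ring? C3, C4, C6, Se8 and O5 form a ring of five atoms there.

The structures are the gas-phase ones throughout, and a solvent model is laid on them in single-point calculations; each barrier stands above the reactant at its lowest located minimum; the level is B3LYP-D3(BJ)/def2-SVP throughout, and the kind of energy is electronic. This step's barrier stands at 9.4 kcal/mol in the gas phase and at 12.3 kcal/mol in a conductor-like polarizable continuum model of acetonitrile: a change of +2.9 kcal/mol. Across the 157 steps counted in this class, the shifts centre on a median of +2.8 kcal/mol, with eight of ten inside +1.9 kcal/mol to +3.4 kcal/mol; this step belongs to those counted and lies within that span. When a further step of the class is taken up, the barrier in the conductor-like model of acetonitrile is estimated as the one in the gas phase plus 2.8 kcal/mol, plus or minus 0.9 kcal/mol (so far does the span reach from its median); the margin speaks of the shift alone and leaves open whether the continuum model is right. For the step at hand, 9.4 kcal/mol plus 2.8 kcal/mol gives 12.2 kcal/mol; the barrier computed in the conductor-like model of acetonitrile is 12.3 kcal/mol, a distance of 0.1 kcal/mol, inside the margin; with nothing added the gap would be 2.9 kcal/mol. On the same geometries the more reliable ωB97M-V/def2-TZVP gives this step a gas-phase barrier of 17.6 kcal/mol.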